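The cyanomethyl member: `[N-:8]=[N+:1]=[O:9].C/[CH:3]=[CH:6]\CC#N>>C[C@H:3]1[O:9][N:1]=[N:8][C@H:6]1CC#N`

The propanoyl member: `[N-:8]=[N+:1]=[O:9].CCC(=O)/[CH:6]=[CH:3]\C>>CCC(=O)[C@H:6]1[N:8]=[N:1][O:9][C@H:3]1C`

Taken from left to right as drawn, each of the two reactions is a 1,3-dipolar cycloaddition of nitrous oxide to an alkene.

Same in the cyanomethyl member and the propanoyl member: the left-hand side holds nitrous oxide, with N8 at one end, N1 in the middle and O9 at the other end, plus an alkene with its double bond between C3 and C6 and a methyl group on C3. The right-hand side is one molecule, a ring of five atoms running C3, O9, N1, N8, C6 and back to C3. Two bonds are new there: O9-C3 and N8-C6. The double bond C3-C6 drops to a single bond, and O9-N1 drops to a single bond as well. The formal charges drawn on N8 and N1 are gone on the right-hand side.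

The one thing changed is the group on C6. In the cyanomethyl member it is a methylene carrying a cyano group; in the propanoyl member it is a carbonyl carbon carrying an ethyl group. On the left-hand side that group sits on C6, an alkene carbon whose bonds change. On the right-hand side it sits on the same atom, now a ring carbon bonded to N8. The cyano group of the cyanomethyl member stands on the methylene, one atom removed from C6.

Reaction energies are ranked with their signs, the more negative being the lower, and not ranked at 1.0 kcal/mol or less apart; one definition serves both members: right-hand side less left-hand side, taken between the separate, relaxed molecules of the two sides; structures are not part of the comparison: reactants and products are the gas-phase ones in both media; the four reaction energies are electronic energies, computed at B3LYP-D3(BJ)/def2-SVP.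

The cyanomethyl member's reaction energy in the gas phase amounts to -8.6 kcal/mol, the propanoyl member's to -4.7 kcal/mol: a difference of 3.9 kcal/mol, and the cyanomethyl member lies lower.

For the reaction energy in a conductor-like polarizable continuum model of acetonitrile the calculation returns -10.4 kcal/mol for the cyanomethyl member and -6.4 kcal/mol for the propanoyl member: the cyanomethyl member is lower in reaction energy by 4.0 kcal/mol.

Run the propanoyl member's reaction forwards and the cyanomethyl member's backwards, on paper: the energy of that exchange is the propanoyl member's reaction energy less the cyanomethyl member's.

As the medium changes, the cyanomethyl member's reaction energy shifts by -1.8 kcal/mol, the propanoyl member's by -1.7 kcal/mol: the difference goes from +3.9 kcal/mol to +4.0 kcal/mol, a change of 0.1 kcal/mol.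

Within the class (242 counted pairs from 211 reactions), signs aside, the median is 1.8 kcal/mol for a reaction energy's shift and 0.6 kcal/mol for a difference's change, and 1.3 kcal/mol bounds the change in eight pairs out of ten; for the 177 pairs that can be ranked in the gas phase, the ranking in the conductor-like model of acetonitrile is the same in 161, reversed in 1 and too close to call in 15; this pair is one of the pairs counted for the class.

Looking ahead to the next pair of this class, the difference in the gas phase is kept as the estimate in the conductor-like model of acetonitrile, with 1.3 kcal/mol either way covering eight cases out of ten; the lower member stays the lower in 161 of 177 pairs that can be ranked; for a single reaction energy the median shift is 1.8 kcal/mol: at least twice a difference's 0.6 kcal/mol; whether the continuum model is right in itself, these counts do not say.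

For this pair the rule is off by 0.1 kcal/mol, a miss within the 1.3 kcal/mol that covers eight pairs in ten; and the cyanomethyl member keeps the lower reaction energy from the gas phase to the conductor-like model of acetonitrile.

How often such an estimate holds was counted on some computed cases of the class; for further cases it may hold less often.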